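Let us begin with what sits on and next to the reacting atoms in the reaction as drawn: `COC[C:7]#[N+:2][N-:8][CH:6]=[CH2:3]>>COC[C:7]1=[N:2][N:8]=[CH:6][CH2:3]1`. The step drawn here, read from left to right, is a 1,5-electrocyclisation of an N-vinyl nitrile imine. What do you see at the left end of the reactant? C7 carries a methoxymethyl group, attached through its methylene carbon, and this is the one substituent in the molecule apart from hydrogen. C7 is joined to N2 by a triple bond. And at the right end? N8 carries the vinyl group: C6 bears one hydrogen and is joined by a double bond to C3, a methylene end with two hydrogens. What about the charges? You can read them straight from the drawing: N2 has a formal plus charge and N8 a formal minus charge. These two nitrogens are neighbours, joined by N8-N2, which is drawn as a single bond on both sides of the arrow. Neither nitrogen carries a hydrogen. The reacting atoms therefore make up an open chain of five, running C7, N2, N8, C6, C3, and C7 and C3 are its two ends. What has to happen to the bonds? C7-C3 is the new bond, and it closes the chain. C7-N2 drops to a double bond. C6-C3 drops to a single bond. N8-C6 rises to a double bond. And what is new in the product? It has a five-membered ring of C7, N2, N8, C6 and C3, and neither nitrogen bears a formal charge any more; C3 now stands as a ring methylene between C6 and C7. Counted from the reactant at its lowest located minimum: electronic energies, gas phase, geometries from B3LYP-D3(BJ)/def2-SVP throughout. This step's barrier is 16.7 kcal/mol at B3LYP-D3(BJ)/def2-SVP and 16.2 kcal/mol at B3LYP-D3(BJ)/def2-TZVP: it moves by -0.5 kcal/mol. The 100 steps of its class computed alike show -1.2 kcal/mol in the median for that change, eight of ten between -1.5 kcal/mol and -0.8 kcal/mol: this step lies over the upper end of that span. For a next step of this class computed alike: add the class's median to the barrier at B3LYP-D3(BJ)/def2-SVP and allow for 0.4 kcal/mol: in eight of ten or more of these steps the sum lay that near the barrier at B3LYP-D3(BJ)/def2-TZVP. For this step the sum did not come within the allowance: 15.5 kcal/mol, 0.7 kcal/mol from its barrier at B3LYP-D3(BJ)/def2-TZVP; with nothing added the two barriers lie 0.5 kcal/mol apart; this step is one of the 100 steps counted.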